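The question: in the step `NC1(N)N[CH2:3][C:9]1(N)[OH:5]>>NC(N)(N[CH3:3])[C:9](N)=[O:5]`, which bonds change between which atoms, and what sits at the reacting atoms?

C9 bears a hydroxyl group, made up of O5 and H5, and an amino group, and it carries no hydrogen of its own. Its two remaining bonds lie in a ring. C3, next to it, is a methylene carbon: beside its two hydrogens it is bonded to C9 and to a ring nitrogen that carries one hydrogen. The reactant is a saturated ring of four atoms, three carbons and one nitrogen. The remaining ring carbon bears two amino groups and is bonded to C9 and to the ring nitrogen, so three amino groups and one hydroxyl group stand on the ring carbons, and C3 is the one ring carbon that carries hydrogen.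

Its class: steps of two public data sets, computed anew, in which bonds between the same elements form, break and change their order in the same pattern.

Comparing the two drawn structures, H5 leaves O5 and ends on C3: O5-H5 breaks and C3-H5 forms. C3-C9 breaks as well, and this opens the ring. C9-O5 rises to a double bond. Two bonds break and one forms, and no bond to any nitrogen changes in the step. The bond between C9 and the carbon with two amino groups also stays as drawn. At the saddle point the reacting atoms C3, C9, O5 and H5 form a ring of four atoms. The product is an open chain: C9 is now the carbonyl carbon of an amide group, and C3 is a methyl group on the nitrogen.

Gas phase, electronic energies, barriers from the minimum at the reactant end of the path; the geometries come from B3LYP-D3(BJ)/def2-SVP. The barrier of this step: 54.7 kcal/mol at B3LYP/def2-SVP; 54.3 kcal/mol at B3LYP-D3(BJ)/def2-SVP; the move, -0.4 kcal/mol. In its class, 194 steps computed alike, the same change comes to 0.0 kcal/mol in the median and to between -0.4 kcal/mol and +0.4 kcal/mol in eight of ten: this step lies at the lower edge of that span. The class's median move, 0.0 kcal/mol, is small: what counts on a next step of this class computed alike is the allowance: the barrier at B3LYP/def2-SVP with the median added came within 0.4 kcal/mol of the barrier at B3LYP-D3(BJ)/def2-SVP in eight of ten or more of these steps. This step's own sum, 54.7 kcal/mol, misses its barrier at B3LYP-D3(BJ)/def2-SVP by 0.4 kcal/mol: within the allowance; with nothing added the two barriers lie 0.4 kcal/mol apart; this step is one of the 194 steps counted.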